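`[CH2:6]=[CH:8][CH:3]=[CH2:4].CC(=O)OC[CH:1]=[O:2]`

What does a trifluoromethyl group on C4 do to the barrier when an aldehyde closes a ring onto a diene?

Let us begin with what the drawings show. The hydrogen member is `[CH2:6]=[CH:8][CH:3]=[CH2:4].CC(=O)OC[CH:1]=[O:2]>>CC(=O)OC[C@@H:1]1[CH2:6][CH:8]=[CH:3][CH2:4][O:2]1`. Its diene has a methylene end at C6 and another at C4, and its aldehyde carries an acetoxymethyl group on the carbonyl carbon C1. The other member keeps that aldehyde, `CC(=O)OC[CH:1]=[O:2]`, and takes the diene `[CH2:6]=[CH:8]/[CH:3]=[CH:4]/C(F)(F)F`. There the trifluoromethyl group stands on C4, and C6 is still a methylene end. Now read the bonds. C6-C1 forms and C4-O2 forms, which closes a six-membered ring containing O2. C6-C8 drops to a single bond, C3-C4 drops to a single bond, C8-C3 rises to a double bond, and C1-O2 drops to a single bond. The change therefore sits directly on an atom that forms a new bond.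

What might one foresee from this alone? The forecaster reasoned that the aldehyde would be the electron-poor partner and the diene the electron-rich one. It reasoned that a diene made poorer in electrons should give a higher barrier. The forecaster expected the trifluoromethyl group to drain the diene of the density it needed to donate into the carbonyl. The group should also stand in the way of the forming carbon-oxygen bond. The forecaster concluded that the hydrogen member would have the lower barrier, and it guessed a number for the gap.

The setting, unless another is named: electronic energy, ωB97M-V/def2-TZVP//B3LYP-D3(BJ)/def2-SVP, the gas phase, with a barrier measured from the separated molecules. On the direction: the blind forecast that the hydrogen member would have the lower barrier holds: the barrier in electronic energy above the separated molecules at ωB97M-V/def2-TZVP//B3LYP-D3(BJ)/def2-SVP in the gas phase for the hydrogen member, 23.5 kcal/mol, is lower than that for the trifluoromethyl member, 25.1 kcal/mol. The blind forecast of 3.0 kcal/mol for the gap by which the hydrogen member would lie below the other, both barriers taken in electronic energy above the separated molecules at ωB97M-V/def2-TZVP//B3LYP-D3(BJ)/def2-SVP in the gas phase, came out 1.4 kcal/mol too large, which counts as a hit. Going from one member to the other, the barrier in electronic energy above the separated molecules at ωB97M-V/def2-TZVP//B3LYP-D3(BJ)/def2-SVP in the gas phase of the trifluoromethyl member lies 1.6 kcal/mol above that of the hydrogen member.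

Now let us look at the two transition states. The hydrogen member passes through an endo transition state in which the reacting atoms form a ring of six atoms, and the trifluoromethyl member passes through an endo transition state with a ring of six atoms. Bond orders are Wiberg bond orders in the IAO basis and charges are IAO charges, at B3LYP-D3(BJ)/def2-SVP.

The natural place to look is the carbon that carries the new group. At that atom, the charge on C4 at the transition state of the trifluoromethyl member, -0.05 e, is more positive than that at the transition state of the hydrogen member, -0.13 e. Next, turn to the other reacting atoms, C6 at the opposite end of the diene and C1 and O2 of the aldehyde, and to the two forming bonds. The two members are about the same in the mean share of their change in bond order that the two forming bonds have made, the charge on C6, the charge on C1, the charge on O2 and the synchronicity, all at the transition state. As for where each transition state stands on the path, the transition state is central in both members.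

The path ends at the products, `CC(=O)OC[C@@H]1CC=CCO1` and `CC(=O)OC[C@@H]1CC=C[C@H](C(F)(F)F)O1`. For these two, the reaction energy in electronic energy between the separate, relaxed molecules of the two sides at ωB97M-V/def2-TZVP//B3LYP-D3(BJ)/def2-SVP in the gas phase for the hydrogen member, -27.8 kcal/mol, and that for the trifluoromethyl member, -28.8 kcal/mol, are about the same.

One pair of barriers remains, from the method used for the geometries. The barrier in electronic energy above the separated molecules at B3LYP-D3(BJ)/def2-SVP in the gas phase for the trifluoromethyl member, 18.8 kcal/mol, is higher than that for the hydrogen member, 17.4 kcal/mol.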